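`C[C:7](=[CH2:3])[O:9][CH2:6]/[CH:5]=[CH:8]/Cl>>C[C:7]([CH2:3][C@H:8](Cl)[CH:5]=[CH2:6])=[O:9]`

`CO/[CH:8]=[CH:5]/[CH2:6][O:9][C:7](C)=[CH2:3]>>CO[C@@H:8]([CH2:3][C:7](C)=[O:9])[CH:5]=[CH2:6]`

Taken from left to right as drawn, the one reaction is a Claisen-type [3,3]-sigmatropic rearrangement of an allyl vinyl or allyl aryl ether, sulfide or amine and so is the other.

One group separates the two reactions: the chloro member carries a chlorine atom on C8 where the methoxy member carries a methoxy group, attached through its oxygen. In each member one molecule stands on the left-hand side, an ether in which O9 links C7 and C6. One molecule stands on the right-hand side as well, a methyl ketone with a terminal alkene. The right-hand side has a new bond, C3-C8, and O9-C6 is gone. C7-O9 rises to a double bond, C6-C5 rises to a double bond, C3-C7 drops to a single bond and C5-C8 drops to a single bond. On both sides the changed group sits directly on C8, an atom whose bonds change: on the left-hand side C8 is an alkene carbon, on the right-hand side a saturated carbon bonded to C3 and C5.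

Either member's reaction energy is a difference between the reactant and the product, each at its lowest located minimum: right-hand side less left-hand side; structures are not part of the comparison: reactants and products are those optimised at B3LYP-D3(BJ)/def2-SVP for both levels; lower means further towards the negative; at 1.0 kcal/mol or less apart, two reaction energies are too close to call; gas phase and electronic energy are common to the four reaction energies.

At B3LYP-D3(BJ)/def2-SVP, -19.6 kcal/mol is computed as the reaction energy of the chloro member, -15.1 kcal/mol as that of the methoxy member: the chloro member is lower in reaction energy by 4.5 kcal/mol.

At ωB97M-V/def2-TZVP the chloro member shows a reaction energy of -20.1 kcal/mol, the methoxy member one of -16.1 kcal/mol; the difference comes to 4.0 kcal/mol, and the lower value belongs to the chloro member.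

The difference, the methoxy member's reaction energy less the chloro member's, is itself a reaction energy: that of a formal exchange, the methoxy member's reaction run forwards and the chloro member's run backwards.

As the level changes, the chloro member's reaction energy shifts by -0.5 kcal/mol, the methoxy member's by -1.0 kcal/mol; with its sign, the difference is +4.5 kcal/mol before and +4.0 kcal/mol after the change, 0.5 kcal/mol apart.

Within the class (1,459 counted pairs from 1,490 reactions), the median shift of a reaction energy is 1.1 kcal/mol in size, the median change of a difference 0.7 kcal/mol; eight in ten differences change by 1.5 kcal/mol or less; of 1,071 pairs with a lower member at B3LYP-D3(BJ)/def2-SVP, that member is still the lower at ωB97M-V/def2-TZVP in 929, the other one in 1, and the call is too close in 141; this pair is part of that count.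

On a further pair from this class, the difference at B3LYP-D3(BJ)/def2-SVP is kept as the estimate at ωB97M-V/def2-TZVP, with 1.5 kcal/mol either way covering eight cases out of ten; the lower member stays the lower in 929 of 1,071 pairs that can be ranked; one reaction energy alone shifts by 1.1 kcal/mol in the median, more than the 0.7 kcal/mol of a difference but short of double; the accuracy of either level is not what these counts test.

For this pair the rule is off by 0.5 kcal/mol, a miss within the 1.5 kcal/mol that covers eight pairs in ten; the chloro member stays the lower member, at B3LYP-D3(BJ)/def2-SVP and at ωB97M-V/def2-TZVP.

How often such an estimate holds was counted on some computed cases of the class; for further cases it may hold less often.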